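Start with what sits on the atoms that react, and read it from the drawing: `CC/[N:1]=[N+:4](\C)[N-:2]C(C)=O.Br[C:6]#[CH:3]>>CC[N:1]1[N:4](C)[N:2](C(C)=O)[CH:3]=[C:6]1Br`. The step drawn here, read from left to right, is a 1,3-dipolar cycloaddition of an azimine to an alkyne. What do you have on the left? One molecule, `CC/[N:1]=[N+:4](\C)[N-:2]C(C)=O`, is an open chain of three nitrogen atoms: an ethyl group on the end atom N1, a methyl group on the middle atom N4, an acetyl group on the other end atom N2. The formal charges in that chain are plus on N4 and minus on N2, and N1-N4 is drawn as a double bond. The other molecule, `[CH:3]#[C:6]Br`, is a terminal alkyne, with bromine on C6 and hydrogen on C3. And on the right? You have one molecule, `CC[N:1]1[C:6](Br)=[CH:3][N:2](C(C)=O)[N:4]1C`, which contains a five-membered ring of three nitrogens and two carbons and carries no formal charges. Which bonds are new? N1-C6 forms, joining the ethyl-bearing nitrogen to the bromine-bearing carbon, and N2-C3 forms, joining the acetyl-bearing nitrogen to the hydrogen-bearing carbon. Which are gone? The drawing breaks no bond outright. N1-N4 drops to a single bond, and C6-C3, drawn as a triple bond on the left, is drawn as a double bond on the right. The geometries, the harmonic frequencies and the energies all come from one level, B3LYP-D3(BJ)/def2-SVP in the gas phase; the two reaction energies told here are taken between the separate, relaxed molecules of the two sides, as the product side's energy less the reactant side's; the class is one in which two molecules become one; free energies are for ideal gases at 298.15 K, each species at 1 atm. This step's reaction energy: -72.1 kcal/mol in electronic energy, -55.5 kcal/mol in free energy; the correction is +16.6 kcal/mol. +13.8 kcal/mol is the entropy term by itself: two freely moving molecules have become one, which trades translation and rotation for vibration; the remaining +2.8 kcal/mol of the correction comes from zero-point energy and thermal enthalpy. Class aside, over 22,021 computed steps in which two molecules become one, none larger than 28 non-hydrogen atoms, the corrections centre on a median of +18.1 kcal/mol, with four in five between +16.1 kcal/mol and +19.7 kcal/mol; a step of an unknown class can go by this: add 18.1 kcal/mol to its electronic reaction energy, give or take 2.0 kcal/mol. The margin is too narrow for some kinds of joining, though, whose correction is only about 15 kcal/mol. Narrowed to this class (413 counted steps) the median correction is +17.3 kcal/mol and four in five fall between +15.5 kcal/mol and +18.9 kcal/mol; this step's own correction lies inside that range. The reaction energy in free energy of a further step of this class is estimated by its electronic reaction energy plus 17.3 kcal/mol, the margin being 1.8 kcal/mol, that range's farthest reach from its median; the two margins come from how far the corrections scatter; the error of the level itself is in neither. For this step the count of molecules alone leads to -54.0 kcal/mol, the calculation to -55.5 kcal/mol: a gap of 1.5 kcal/mol, inside the count's margin of 2.0 kcal/mol. The class's rule yields -72.1 kcal/mol plus 17.3 kcal/mol, that is -54.8 kcal/mol, and leaves 0.7 kcal/mol to the computed -55.5 kcal/mol: inside the class's margin of 1.8 kcal/mol; the nearer estimate is the class's. B3LYP-D3(BJ)/def2-SVP puts this step's electronic reaction energy too low: on the same geometries ωB97M-V/def2-TZVP gives -70.0 kcal/mol.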